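`CN1[C:1](=[O:3])N[C:6](O)([OH:2])[CH2:4]1`

Six reacting atoms, C1, O3, H2, O2, C6 and C4, make up the ring at the saddle point of this step: `CN1[C:1](=[O:3])N[C:6](O)([OH:2])[CH2:4]1>>CN1[C:1](N[C:6](O)=[O:2])([OH:3])[CH2:4]1`. The bonds that change in this step: a carbon-carbon bond forms, a hydrogen-oxygen bond forms, a carbon-carbon bond breaks, a hydrogen-oxygen bond breaks, a carbon-oxygen single bond becomes a double bond and a carbon-oxygen double bond becomes a single bond; the members of its class, steps that start from one molecule, drawn from two public data sets and recomputed here, share this pattern. Membership goes by the changing bonds and by which of them share an atom, not by what else the molecule bears; the largest member has 10 non-hydrogen atoms.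

What is the reactant? It is a ring of five atoms: the nitrogen bearing the methyl group, the methylene carbon C4, then C6, a nitrogen bearing one hydrogen, and the carbonyl carbon C1. C1 carries O3 as its double-bonded oxygen and is bonded to both nitrogens. C6 carries two hydroxyl groups, one of them O2 with H2, and is joined to C4 and to the nitrogen bearing one hydrogen.

Which bonds change, and between which atoms? C6-C4 breaks and C4-C1 forms. O2-H2 breaks and O3-H2 forms. C6-O2 rises to a double bond, and C1-O3 drops to a single bond.

What is new in the product? The ring of five atoms is opened, and a new ring of three atoms holds C1, C4 and the nitrogen bearing the methyl group. C1 now bears a hydroxyl group, O3 with the former H2, and the other nitrogen links it to an open-chain carbamic acid group, in which C6 carries the double-bonded O2 and its remaining hydroxyl group.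

Measured from the minimum at the reactant end of the path, the two barriers share one level, B3LYP-D3(BJ)/def2-SVP in the gas phase, which also gave geometries and harmonic frequencies; in this class one molecule passes through the saddle point. No vibration is ever at rest; what all of them keep at absolute zero is the zero-point energy, and its change enters the barrier. The electronic barrier of this step, 89.1 kcal/mol, becomes 86.1 kcal/mol with zero-point energy: the correction amounts to -3.0 kcal/mol. Four in five of 162 counted steps of the class show a correction from -4.6 kcal/mol to -2.2 kcal/mol, median -3.3 kcal/mol; this step's correction lies inside that range. A margin of 1.3 kcal/mol around the electronic barrier less 3.3 kcal/mol took in at least four in five of these steps: keep it for a further step. Here: 85.8 kcal/mol with the median correction, 86.1 kcal/mol by the calculation: 0.3 kcal/mol apart, inside the margin.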